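`O=c1o[cH:8][cH:1][cH:4][cH:2]1.CC[C:9](C(=O)OC)=[CH2:6]`

Which bonds have to be made and broken, C2-C9 and C8-C6 among them, in `O=c1o[cH:8][cH:1][cH:4][cH:2]1.CC[C:9](C(=O)OC)=[CH2:6]>>CC[C@@:9]1(C(=O)OC)[C@H:2]2C(=O)O[C@H:8]([CH:1]=[CH:4]2)[CH2:6]1`?

The step drawn here, read from left to right, is a Diels-Alder reaction of a 2-pyrone with an alkene.

Two bonds form, C2-C9 and C8-C6, and each one joins a ring carbon of the pyrone to a carbon of the alkene. In the drawing, what is lost between atoms is double bonds, and an atom leaves neither molecule. C9-C6 drops to a single bond. In the pyrone ring, C1-C8 drops to a single bond, C2-C4 drops to a single bond, and C4-C1 rises to a double bond.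

Now look at each molecule in turn. The pyrone `O=c1[cH:2][cH:4][cH:1][cH:8]o1` has a ring of six atoms: a ring oxygen, a carbonyl carbon, and four carbons that each carry one hydrogen. Those four run C8, C1, C4, C2 along the ring. C8 is bonded to the ring oxygen, and C2 is bonded to the carbonyl carbon. The alkene `[CH2:6]=[C:9](CC)C(=O)OC` has its double bond between C9 and C6. C6 is a methylene end with two hydrogens, and C9 carries an ethyl group and a methyl ester group.

The product `CC[C@:9]1(C(=O)OC)[CH2:6][C@H:8]2[CH:1]=[CH:4][C@@H:2]1C(=O)O2` is a bridged bicyclic ester. Its new carbocycle has six ring atoms. A two-atom bridge of carbonyl carbon and ring oxygen links C2 and C8. C9 is bonded to the ethyl group, the methyl ester group, C2 and C6. C9, C2 and C8 are drawn as stereocentres.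

Each reaction energy is taken between the separate, relaxed molecules of the two sides; the geometries come from B3LYP-D3(BJ)/def2-SVP and stay the same at both levels; the comparison is of electronic energies in the gas phase.

For this step the calculation gives a reaction energy of -24.9 kcal/mol at B3LYP-D3(BJ)/def2-SVP and of -17.8 kcal/mol at B3LYP-D3(BJ)/def2-TZVP; the shift is +7.1 kcal/mol.

Over 317 counted steps of this class, the shift has a median of +7.0 kcal/mol, eight of ten from +6.2 kcal/mol to +8.4 kcal/mol; among those counted, this step lies inside that span.

On a further step of the class, add 7.0 kcal/mol to its reaction energy at B3LYP-D3(BJ)/def2-SVP to estimate the one at B3LYP-D3(BJ)/def2-TZVP, allowing 1.4 kcal/mol, that span's farthest reach from its median; what the margin covers is the shift's spread among the counted steps, not the error of either level.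

This step by the rule: -24.9 kcal/mol plus 7.0 kcal/mol comes to -17.9 kcal/mol, against -17.8 kcal/mol at B3LYP-D3(BJ)/def2-TZVP, 0.1 kcal/mol away, inside the margin. This step's reaction energy is better taken from ωB97M-V/def2-TZVP, which on the same geometries gives -30.5 kcal/mol.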